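How high is the barrier of the step `c1cc(-c2ccncc2)[c:2]([N:7]=[N+:8]=[N-:5])[n:4]c1>>c1cc(-c2ccncc2)[c:2]2[n:7][n:8][n:5][n:4]2c1`, how long is the forming bond at its transition state, and on which side of the path does that transition state stand?

The forecaster pictured the ring nitrogen N4 attacking the terminal azide nitrogen N5. In the drawing, N7 is bonded to C2, C2 is bonded to N4, and N7, N8 and N5 make up the azide chain. The product as drawn has a five-membered ring of one carbon and four nitrogens, fused to the six-membered ring that also bears the pyridyl group. N4-N5 is the new bond that closes this ring. As drawn, from left to right, this step is an azide-tetrazole ring closure.

The forecaster reasoned that the azide would have to bend toward the ring nitrogen, and it expected this bending to be the main cost. It also thought that the pyridine ring would give up some of its stabilisation as N4 used its lone pair. The gain from the forming tetrazole ring should offset part of that cost. The forecaster judged the pyridyl substituent to be electron-withdrawing, and it expected that group to make N4 somewhat less reactive. That effect should raise the barrier a little, and the entropy cost of freezing the azide conformation should add a little more.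

For the transition state, the forecaster reasoned that the forming bond would still be long, beyond its final single-bond value. It assumed a concerted closure in which the pi reorganization would lag behind. It concluded that the transition state should be early and lie closer to the reactant than to the product, since the product would be stabilised by its new ring and the bond would be far from formed.

Now to the calculation. Energies are given in free energy (low modes after Grimme, 1 M) at ωB97M-V/def2-TZVP//B3LYP-D3(BJ)/def2-SVP in the gas phase, unless something else is named, and a barrier is counted from the minimum at the reactant end of the path. For the closure of the ring, the calculation gives a barrier of 19.9 kcal/mol in free energy (low modes after Grimme, 1 M) above the minimum at the reactant end of the path at ωB97M-V/def2-TZVP//B3LYP-D3(BJ)/def2-SVP in the gas phase. The blind forecast of 21.0 kcal/mol for the barrier in free energy (low modes after Grimme, 1 M) above the minimum at the reactant end of the path at ωB97M-V/def2-TZVP//B3LYP-D3(BJ)/def2-SVP in the gas phase was 1.1 kcal/mol too high, which counts as a hit. The step as a whole comes with a reaction energy in free energy (low modes after Grimme, 1 M) between the minima at the two ends of the path at ωB97M-V/def2-TZVP//B3LYP-D3(BJ)/def2-SVP in the gas phase that comes to -3.5 kcal/mol. The saddle point has a single imaginary frequency of 268i cm-1, and along the path the bonds change in one stage.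

Next comes the forming bond. The optimised structures set N4-N5 at 1.35 Å at the product end of the path against N4-N5 at 2.01 Å at the transition state. The forecast of 2.00 Å for N4-N5 was 0.01 Å too short, which counts as a hit.

The electronic description of the saddle point remains. Bond orders are Wiberg bond orders in the IAO basis and charges are IAO charges, at B3LYP-D3(BJ)/def2-SVP. The ring nitrogen appears as N4 with a charge of -0.31 e at the reactant end of the path and N4 with a charge of -0.19 e at the transition state. The azide end appears as N5 with a charge of -0.13 e at the reactant end of the path and N5 with a charge of -0.06 e at the transition state. The three changing bonds show an N4-N5 bond order of 0.42, a C2-N7 bond order of 1.17 and an N8-N5 bond order of 2.12.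

How far the forming bond has come is the remaining question. N4-N5 stands at 34% of its change in bond order. The blind forecast that the transition state would be early holds: this is an early transition state.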